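`C[C:3]#[N+:5][O-:4].CC[C:9](C)=[S:6]`

Groups first: a methyl group sits on C3 of the nitrile oxide `CC#[N+][O-]`, and C9 of the thiocarbonyl compound `CCC(C)=S` carries a methyl and an ethyl group. The step as drawn: `C[C:3]#[N+:5][O-:4].CC[C:9](C)=[S:6]>>CC[C@@:9]1(C)[O:4][N:5]=[C:3](C)[S:6]1`. As drawn, from left to right, this step is a 1,3-dipolar cycloaddition of a nitrile oxide to a thiocarbonyl group.

On the left stand two molecules. The nitrile oxide is a chain of C3, N5 and O4, with a triple bond between C3 and N5, a formal plus on N5 and a formal minus on O4. The thiocarbonyl compound has its double bond between C9 and S6. On the right stands one molecule, `CC[C@@:9]1(C)[O:4][N:5]=[C:3](C)[S:6]1`, an uncharged five-membered ring of C9, O4, N5, C3 and S6. Two bonds are new: C3-S6 forms between the nitrile carbon and sulfur, and O4-C9 forms between oxygen and the thiocarbonyl carbon. No link between two atoms breaks outright. S6-C9 drops to a single bond, and C3-N5 is a double bond in the product. C9 is a stereocentre in the product, drawn with one configuration.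

The geometries, the harmonic frequencies and the energies all come from one level, B3LYP-D3(BJ)/def2-SVP in the gas phase; a reaction energy here is the product side's energy less the reactant side's, taken between the separate, relaxed molecules of the two sides; the class is one in which two molecules become one. In electronic energy the reaction energy is -42.1 kcal/mol, with zero-point energy -38.9 kcal/mol: this step's correction comes to +3.2 kcal/mol. Zero-point energy is what vibrations hold even at absolute zero; where two molecules join, part of their translation and rotation turns into new vibrations, which add to the product side's zero-point energy. Whatever the class, over 22,029 computed steps in which two molecules become one, the largest with 28 non-hydrogen atoms, around a median of +4.5 kcal/mol, four in five of the corrections lie from +3.4 kcal/mol to +5.6 kcal/mol; a step of an unknown class can go by this: add 4.5 kcal/mol to its electronic reaction energy, give or take 1.1 kcal/mol. That count is mostly of cycloadditions, though, and a whole class of any kind can lie outside its margin. For the 71 steps counted in this class alone the correction has a median of +3.1 kcal/mol and spans +2.5 kcal/mol to +4.1 kcal/mol in four cases of five; the step told here stands inside that range. With the class known, add 3.1 kcal/mol to a further step's electronic reaction energy to get the one with zero-point energy, with a margin of 1.0 kcal/mol, as far as that range reaches from the median; neither margin says how accurate a reaction energy is at this level: each measures the spread of the correction. On this step the coarser rule gives -37.6 kcal/mol against -38.9 kcal/mol computed: 1.3 kcal/mol apart, outside the coarser rule's margin of 1.1 kcal/mol. Worked with the class's median, -42.1 kcal/mol plus 3.1 kcal/mol comes to -39.0 kcal/mol, 0.1 kcal/mol from the computed -38.9 kcal/mol, inside the class's margin of 1.0 kcal/mol; on this step the class's rule is the closer of the two.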